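The question is which bonds have to be made and broken in the step `C[O:7][C:2][CH2:1]c1ccncc1>>C[O:7]/[CH:2]=[CH:1]/c1ccncc1`, and what stands at the reacting atoms on each side of the arrow.

H1-C2 has to be made and H1-C1 has to be broken. The step drawn here, read from left to right, is a 1,2-shift of hydrogen in a singlet carbene.

On the left stands the carbene `C[O:7][C:2][CH2:1]c1ccncc1`. Its carbene carbon, C2, has two partners as drawn: O7, which carries a methyl group, and C1. C1 is a methylene carbon that bears H1 and a second hydrogen. Its other two partners are C2 and a carbon of a six-membered pyridine ring, the ring carbon opposite the ring nitrogen. On the right stands the enol ether `C[O:7]/[CH:2]=[CH:1]/c1ccncc1`. H1 passes from C1 to C2, and C1-C2 rises to a double bond. On the product side C2 bears the former H1, O7 and C1, while C1 bears its remaining hydrogen, the pyridine ring and C2. Across the new double bond, the methoxy group on C2 and the pyridine ring on C1 stand trans as drawn. Both molecules are neutral, and neither carries a formal charge on any atom.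

By reaction energy is meant the difference between the reactant and the product, each at its lowest located minimum; electronic energies in the gas phase are used throughout; one set of geometries, optimised at B3LYP-D3(BJ)/def2-SVP, serves both levels. For this step the calculation gives a reaction energy of -55.9 kcal/mol at B3LYP-D3(BJ)/def2-SVP and of -53.9 kcal/mol at B3LYP-D3(BJ)/def2-TZVP, a shift of +2.0 kcal/mol. Within the class, over 117 counted steps, the shift has a median of +1.5 kcal/mol, eight of ten from +0.7 kcal/mol to +2.2 kcal/mol; this step, one of those counted, lies inside that span. As to a further step of the class, the estimate of the reaction energy at B3LYP-D3(BJ)/def2-TZVP is the value at B3LYP-D3(BJ)/def2-SVP plus 1.5 kcal/mol, usually to within 0.8 kcal/mol, that span's farthest reach from its median; such a margin covers the move from one level to the other and says nothing of the error left at the second. Worked on this step, -55.9 kcal/mol plus 1.5 kcal/mol makes -54.4 kcal/mol, against -53.9 kcal/mol at B3LYP-D3(BJ)/def2-TZVP; the difference, 0.5 kcal/mol, is inside the margin.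

How often such an estimate holds was counted on some computed cases of the class; for further cases it may hold less often.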